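I start with what is drawn. The step is `C[C:4]1=[CH:3][CH2:8][S:9](=O)(=O)[CH2:1][CH:10]=[C:6]1c1ncco1>>C/[C:4]([CH:3]=[CH2:8])=[C:6](\c1ncco1)[CH:10]=[CH2:1].O=[S:9]=O`. S9 carries two oxygens and sits in a seven-membered ring. Its neighbours in that ring are two methylene carbons, C1 and C8. Next to C1 stands C10, and next to C8 stands C3. The substituents sit on the next carbons along: a methyl group on C4, joined to C3, and an oxazole ring on C6, joined to C10. C4 and C6 are bonded to each other, and that closes the ring. Neither group sits on a carbon bonded to S9. Two bonds break, C8-S9 and C1-S9. I read the rest off the two sides: C8-C3, C10-C1 and C4-C6 each rise to a double bond, and C3-C4 and C6-C10 each drop to a single bond.

The step drawn here, read from left to right, is a cheletropic loss of sulfur dioxide from a 2,7-dihydrothiepine 1,1-dioxide to a hexa-1,3,5-triene whose middle double bond is cis along the chain. In the triene that forms, the chain runs cis through the middle double bond, so the two other groups on that bond, one of them a methyl group, stand cis to each other; whether the bond is labelled E or Z depends only on the priority ranks of its groups.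

Before any number, I set down what a forecaster thought from these structures. The forecaster reasoned that both carbon-sulfur bonds would break in one passage over a single transition state. It thought the oxazole would carry the delocalization over C1, C10 and C6 into its ring, so C1-S9 should start first, with C8-S9 lagging slightly. The methyl group on C4 would offer only weak help to the C8 side. The forecaster judged the step close to thermoneutral or mildly exothermic, so the transition state should sit near the middle of the path. The forecaster reasoned that the conjugation gained in the triene would ease the loss of the bridge; it judged the barrier from there.

I commit to nothing of my own here. Now the calculation. The level is B3LYP-D3(BJ)/def2-SVP in the gas phase and the energies are given in electronic energy, unless something else is named; a barrier is counted from the minimum at the reactant end of the path. The charges are IAO charges and the bond orders are of Wiberg's kind, in the IAO basis.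

I take C8-S9 and C1-S9 at the opening of the stretch. At 1% of the stretch of the path in which the bonds change the electronic energy at B3LYP-D3(BJ)/def2-SVP in the gas phase is 5.7 kcal/mol above the minimum at the reactant end of the path, with C8-S9 at 1.86 Å (bond order 0.70), C1-S9 at 1.92 Å (0.66).

Where does the transition state lie? The transition state comes at 50% of the stretch of the path in which the bonds change. The blind forecast that the transition state would be central does not hold: the two breaking bonds have made 69% of their change in bond order at the transition state, on average: by that measure (under 40% early, over 60% late) it is late; where it lies on the way, in per cent of the stretch, is another measure.

How do C1-S9 and C8-S9 compare along the stretch? C1-S9 reaches half of its change at 34% of the stretch of the path in which the bonds change. C8-S9 reaches half of its change at 42% of that stretch. As for the sequence, the blind forecast that C1-S9 would change before C8-S9 along the path has the numbers leaning in its favour: they put C1-S9 ahead, though not by enough on every measure for a firm call.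

How many stages does the path run in? The forecast that the path would run in one stage holds: the path runs in one stage.

How high is the climb? The calculation gives a 40.0 kcal/mol barrier in electronic energy above the minimum at the reactant end of the path at ωB97M-V/def2-TZVP//B3LYP-D3(BJ)/def2-SVP in the gas phase. Beside it stands a 22.7 kcal/mol barrier in electronic energy above the minimum at the reactant end of the path at B3LYP-D3(BJ)/def2-SVP in the gas phase. The blind forecast of 25.0 kcal/mol for the barrier in electronic energy above the minimum at the reactant end of the path at B3LYP-D3(BJ)/def2-SVP in the gas phase came out 2.3 kcal/mol too high.

I check C8-S9 and C1-S9 again. At 100% of the stretch of the path in which the bonds change the electronic energy at B3LYP-D3(BJ)/def2-SVP in the gas phase is 19.6 kcal/mol above the minimum at the reactant end of the path, with C8-S9 at 2.80 Å (bond order 0.07), C1-S9 at 2.90 Å (0.04). At 100% of that stretch the path is not yet at its end: the energy there lies 3.9 kcal/mol above the minimum at the product end of the path. I end with a reaction energy of 15.7 kcal/mol in electronic energy between the minima at the two ends of the path at B3LYP-D3(BJ)/def2-SVP in the gas phase. At this level the step comes out uphill, above the forecaster's guess of close to thermoneutral or mildly exothermic. On the same geometries the more reliable ωB97M-V/def2-TZVP gives this step a reaction energy of +26.2 kcal/mol.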